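`O=c1o[cH:7][cH:4][cH:6][c:8]1F.CC(C)(C)[C:9]#[CH:1]>>CC(C)(C)[C:9]1=[CH:1][C@@H:7]2OC(=O)[C@@:8]1(F)[CH:6]=[CH:4]2`

`O=c1o[cH:7][cH:4][cH:6][c:8]1F.O=[N+]([O-])c1ccc([C:9]#[CH:1])cc1>>O=C1O[C@@H:7]2[CH:4]=[CH:6][C@@:8]1(F)[C:9](c1ccc([N+](=O)[O-])cc1)=[CH:1]2`

The pair shown is made of two reactions of a single class: from left to right as drawn, a Diels-Alder reaction of a 2-pyrone with an alkyne each time.

Both the tert-butyl member and the 4-nitrophenyl member have the same fluorinated pyrone on the left-hand side, `O=c1o[cH:7][cH:4][cH:6][c:8]1F`, with the fluorine on C8 and the ring oxygen on C7. Beside it stands a terminal alkyne, `CC(C)(C)[C:9]#[CH:1]` in the tert-butyl member and `O=[N+]([O-])c1ccc([C:9]#[CH:1])cc1` in the 4-nitrophenyl member; C1 carries the hydrogen and C9 the group that varies. The right-hand side of each reaction is one bicyclic molecule, `CC(C)(C)[C:9]1=[CH:1][C@@H:7]2OC(=O)[C@@:8]1(F)[CH:6]=[CH:4]2` and `O=C1O[C@@H:7]2[CH:4]=[CH:6][C@@:8]1(F)[C:9](c1ccc([N+](=O)[O-])cc1)=[CH:1]2` respectively. Its new six-membered ring consists of carbon atoms alone, and the ester group bridges that ring. Two bonds form in both reactions: C8-C9 and C7-C1. C6-C4 rises to a double bond, while C8-C6 drops to a single bond, and C4-C7 drops to a single bond as well. The triple bond between C9 and C1 on the left-hand side is a double bond on the right-hand side. The one group that is changed is the group on C9: tert-butyl in the tert-butyl member, 4-nitrophenyl in the 4-nitrophenyl member. On the left-hand side it sits on C9, an alkyne carbon and thus an atom whose bonds change. On the right-hand side it is still on C9, which is now bonded to C8 and doubly bonded to C1. Within the 4-nitrophenyl group, the nitro group stands at the para position of the phenyl ring, away from C9.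

In the solvent model no structure is relaxed again: reactants and products stand as optimised in the gas phase; one definition serves both members: right-hand side less left-hand side, taken between the separate, relaxed molecules of the two sides; the four reaction energies are electronic energies, computed at B3LYP-D3(BJ)/def2-SVP; lower means further towards the negative; at 1.0 kcal/mol or less apart, two reaction energies are too close to call. In the gas phase, -39.2 kcal/mol is computed as the reaction energy of the tert-butyl member, -37.4 kcal/mol as that of the 4-nitrophenyl member; the tert-butyl member's reaction energy is the lower of the two, by 1.8 kcal/mol. In a conductor-like polarizable continuum model of acetonitrile the reaction energy of the tert-butyl member is -37.0 kcal/mol and that of the 4-nitrophenyl member -36.2 kcal/mol: too close to call, the difference being 0.8 kcal/mol. Run the 4-nitrophenyl member's reaction forwards and the tert-butyl member's backwards, on paper: the energy of that exchange is the 4-nitrophenyl member's reaction energy less the tert-butyl member's. Putting the conductor-like model of acetonitrile in place of the gas phase shifts the tert-butyl member's reaction energy by +2.2 kcal/mol and the 4-nitrophenyl member's by +1.2 kcal/mol; the difference was +1.8 kcal/mol and becomes +0.8 kcal/mol: a change of 1.0 kcal/mol. The count for this class covers 533 pairs built from 315 reactions: the median shift of a reaction energy is 2.0 kcal/mol in size, the median change of a difference 0.5 kcal/mol; eight in ten differences change by 0.9 kcal/mol or less; of 414 pairs with a lower member in the gas phase, that member is still the lower in the conductor-like model of acetonitrile in 383, the other one in none, and the call is too close in 31; this pair is part of that count. For a pair of the class that was not counted, take the difference as it stands in the gas phase and use that value in the conductor-like model of acetonitrile: eight pairs out of ten stay within 0.9 kcal/mol; the ranking is kept in 383 of 414 ranked pairs; the 0.5 kcal/mol of a difference compares with 2.0 kcal/mol for a reaction energy on its own: at least double; the counts compare one setting with the other and give no verdict on the continuum model. Held against that rule, this pair's difference changes by 1.0 kcal/mol, outside the rule's 0.9 kcal/mol; and a ranking is possible in the gas phase (the tert-butyl member lower) but not in the conductor-like model of acetonitrile.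

How often such an estimate holds was counted on some computed cases of the class; for further cases it may hold less often.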